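`CS(=O)(=O)[N:8]=[N+:5]=[N-:1].C1COC([C:7]#[CH:3])O1`

Take one structure and swap one group: that is the whole case in front of you today. On N8 of the first reactant stands a methylsulfonyl group, `CS(=O)(=O)N=[N+]=[N-]`. In the second reactant the very same atom carries an allyl group, `C=CCN=[N+]=[N-]`. The partner in both reactions is `[CH:3]#[C:7]C1OCCO1`, with its triple bond between C3 and C7.

Here is the methylsulfonyl member as drawn, with labels on the reacting atoms: `CS(=O)(=O)[N:8]=[N+:5]=[N-:1].C1COC([C:7]#[CH:3])O1>>CS(=O)(=O)[n:8]1[n:5][n:1][c:7](C2OCCO2)[cH:3]1`. And here is the allyl member: `C=CC[N:8]=[N+:5]=[N-:1].C1COC([C:7]#[CH:3])O1>>C=CC[n:8]1[n:5][n:1][c:7](C2OCCO2)[cH:3]1`.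

Where does the swapped group sit relative to the action? Directly on a reacting atom. Read the drawing and you see the chain N8, N5, N1 meet the two carbons: N8-C3 forms, N1-C7 forms, and a ring of five atoms closes. You have therefore changed the group on an atom that gains a bond.

Three questions open up for you. What happens to the barrier? Does the bond at N8 come along differently from the bond at N1? And does the step end in a different place?

Start with the barrier, and fix the ground for every energy to come: unless something else is named, barriers are counted from the complex of the two partners and given in electronic energy, in the gas phase, at ωB97M-V/def2-TZVP//B3LYP-D3(BJ)/def2-SVP. How high is it for each member? In the calculation, from the methylsulfonyl member to the allyl member the barrier in electronic energy above the complex of the two partners at ωB97M-V/def2-TZVP//B3LYP-D3(BJ)/def2-SVP in the gas phase goes down by 4.2 kcal/mol, from 26.1 kcal/mol to 21.9 kcal/mol.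

Now look at each transition state. The group you changed stands on N8. The bond to ask about next is N8-C3, with N1-C7 as its partner. You need a measure for how far a bond has come: by bond order is meant the Wiberg bond order in the IAO basis, at B3LYP-D3(BJ)/def2-SVP.

Which of the two new bonds has come further in the methylsulfonyl member? The optimised structure gives you this: at the transition state of the methylsulfonyl member, N1-C7 and N8-C3 are about equally far along. And with the allyl group on N8? At the transition state of the allyl member, N8-C3 and N1-C7 are about equally far along.

How do the two members compare when you set them side by side? The two members are about the same in the mean share of their change in bond order that the two forming bonds have made, the share of its change in bond order that N8-C3 has made, the share of its change in bond order that N1-C7 has made and the synchronicity, all at the transition state. Where on the path do these saddle points lie? The transition state is early in both members.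

Now go to the end of each path, to `CS(=O)(=O)[n:8]1[cH:3][c:7](C2OCCO2)[n:1][n:5]1` and to `C=CC[n:8]1[cH:3][c:7](C2OCCO2)[n:1][n:5]1`. In each product N8 still bears its group, and C7 bears the ring with the two oxygens. How does the whole step come out? The reaction energy in electronic energy between the minima at the two ends of the path at ωB97M-V/def2-TZVP//B3LYP-D3(BJ)/def2-SVP in the gas phase for the methylsulfonyl member, -61.3 kcal/mol, is higher than that for the allyl member, -74.0 kcal/mol.

One more pair remains, for you to set beside the first: the barriers from the level that produced the geometries. The methylsulfonyl member has a barrier of 24.8 kcal/mol in electronic energy above the complex of the two partners at B3LYP-D3(BJ)/def2-SVP in the gas phase for the methylsulfonyl member. The allyl member has a barrier of 18.5 kcal/mol in electronic energy above the complex of the two partners at B3LYP-D3(BJ)/def2-SVP in the gas phase for the allyl member.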